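`CS[C:5](=[S:4])[O:9][C:6](C)(CC#N)[CH3:7]`

The ring in which the bonds change has six atoms, H7, S4, C5, O9, C6 and C7, and it belongs to this step: `CS[C:5](=[S:4])[O:9][C:6](C)(CC#N)[CH3:7]>>CS[C:5]([SH:4])=[O:9].C[C:6](CC#N)=[CH2:7]`. The step drawn here, read from left to right, is a Chugaev elimination. Reading the left side: C5 is double-bonded to S4 and also carries a methylsulfanyl group and O9. O9 links on to C6, which bears two methyl carbons, one of them C7, and a cyanomethyl arm. H7 is one of the hydrogens on C7. Going across the arrow, H7-C7 breaks, C6-O9 breaks and H7-S4 forms. C7-C6 rises to a double bond, O9-C5 rises to a double bond, and C5-S4 drops to a single bond. One molecule goes in and two come out.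

Note to self: one saddle point can carry several correct barriers, and they need keeping apart. How high is this one? How far does the number move from one kind of energy to the next? And from which point does the count start?

Convention for these notes: energies are given in electronic energy at ωB97M-V/def2-TZVP//B3LYP-D3(BJ)/def2-SVP in the gas phase and a barrier is counted from the reactant at its lowest located minimum, unless something else is named. On that footing the step has a 38.9 kcal/mol barrier in electronic energy above the reactant at its lowest located minimum at ωB97M-V/def2-TZVP//B3LYP-D3(BJ)/def2-SVP in the gas phase.

Now the kinds of energy, one at a time. Zero-point energy is the vibrational energy a molecule keeps even in its lowest state. With that term in, the step shows a 34.8 kcal/mol barrier in electronic energy with zero-point energy above the reactant at its lowest located minimum at ωB97M-V/def2-TZVP//B3LYP-D3(BJ)/def2-SVP in the gas phase. Enthalpy comes next, with a 35.0 kcal/mol barrier in enthalpy above the reactant at its lowest located minimum at ωB97M-V/def2-TZVP//B3LYP-D3(BJ)/def2-SVP in the gas phase. Free energy with harmonic modes brings a 33.6 kcal/mol barrier in free energy (harmonic, 1 atm) above the reactant at its lowest located minimum at ωB97M-V/def2-TZVP//B3LYP-D3(BJ)/def2-SVP in the gas phase. The low modes handled after Grimme bring a 34.3 kcal/mol barrier in free energy (low modes after Grimme, 1 atm) above the reactant at its lowest located minimum at ωB97M-V/def2-TZVP//B3LYP-D3(BJ)/def2-SVP in the gas phase.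

Then the standard state. The harmonic treatment stands at a 33.6 kcal/mol barrier in free energy (harmonic, 1 M) above the reactant at its lowest located minimum at ωB97M-V/def2-TZVP//B3LYP-D3(BJ)/def2-SVP in the gas phase. The Grimme treatment stands at a 34.3 kcal/mol barrier in free energy (low modes after Grimme, 1 M) above the reactant at its lowest located minimum at ωB97M-V/def2-TZVP//B3LYP-D3(BJ)/def2-SVP in the gas phase.

Now the start of the count. Everything so far begins at the reactant at its lowest located minimum. The other start lies on the path itself, and from there the step shows a 38.9 kcal/mol barrier in electronic energy above the minimum at the reactant end of the path at ωB97M-V/def2-TZVP//B3LYP-D3(BJ)/def2-SVP in the gas phase.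

Last, where the step leads. The path has a 9.8 kcal/mol reaction energy in electronic energy between the minima at the two ends of the path at B3LYP-D3(BJ)/def2-SVP in the gas phase. The step has a 10.1 kcal/mol reaction energy in electronic energy between the minima at the two ends of the path at ωB97M-V/def2-TZVP//B3LYP-D3(BJ)/def2-SVP in the gas phase.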